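Look at the groups on the reacting atoms in `CC(=O)[N-:3]/[N+:2](C)=[N:6]/C(F)(F)F.CS[C:8]#[CH:5]>>CS[C:8]1=[CH:5][N:6](C(F)(F)F)[N:2](C)[N:3]1C(C)=O`. As drawn, from left to right, this step is a 1,3-dipolar cycloaddition of an azimine to an alkyne. Take the left-hand molecule, the azimine `CC(=O)[N-:3]/[N+:2](C)=[N:6]/C(F)(F)F`. It is a chain of three nitrogens, N3, N2 and N6. What does each of them carry? N3, at one end, bears an acetyl group and, as drawn, a negative formal charge. N2, in the middle, bears a methyl group and a positive formal charge. N6, at the other end, bears a trifluoromethyl group and is joined to N2 by a double bond, while a single bond joins N3 to N2. Now the partner, the alkyne `[CH:5]#[C:8]SC`. Its triple bond runs between C5 and C8. C5 carries one hydrogen, and C8 carries a methylthio group, attached through sulfur. Which atoms meet? The two ends of the nitrogen chain go to the two alkyne carbons, and the labels tell you which way round: N6, with its trifluoromethyl group, goes to C5, the carbon with the hydrogen, and N3, with its acetyl group, goes to C8, the carbon with the sulfur. The bond N6-C5 forms, and the bond N3-C8 forms. N6-N2 drops to a single bond. C5-C8 drops from a triple to a double bond. What do you get? The product is `CS[C:8]1=[CH:5][N:6](C(F)(F)F)[N:2](C)[N:3]1C(C)=O`, with a new five-membered ring of N3, N2, N6, C5 and C8 and no formal charges. Around that ring, N3 bears the acetyl group, N2 the methyl group, N6 the trifluoromethyl group, C8 the methylthio group and C5 its hydrogen.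

Gas phase, electronic energies, barriers from the separated molecules; the geometries come from B3LYP-D3(BJ)/def2-SVP. This step's barrier is 15.7 kcal/mol at B3LYP/def2-SVP and 6.7 kcal/mol at B3LYP-D3(BJ)/def2-SVP: it moves by -9.0 kcal/mol. Its class, 255 steps computed alike, has a median of -8.8 kcal/mol for that change, with eight of ten from -10.2 kcal/mol to -7.4 kcal/mol: this step lies inside that span. In eight of ten or more of these steps the class's median, added to the barrier at B3LYP/def2-SVP, gave the barrier at B3LYP-D3(BJ)/def2-SVP to within 1.4 kcal/mol: on a next step of the class computed alike allow for that much. Tried on this step: 6.9 kcal/mol expected, 6.7 kcal/mol found at B3LYP-D3(BJ)/def2-SVP: off by 0.2 kcal/mol, inside the allowance.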